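Notes for later, drawing first. One reactant is `F[C:9](=[CH2:4])[CH:7]=[O:1]`. C9 carries the fluorine and stands between C4, a methylene end, and C7, the aldehyde carbon with O1 doubly bonded to it. The other reactant is `C/[CH:8]=[CH:5]\c1cc(F)cc(F)c1`. C5 and C8 are the two carbons of the alkene: C8 carries a methyl group, C5 carries a phenyl ring with two fluorines on it, and each keeps one hydrogen.

The product side is `C[C@H:8]1[O:1][CH:7]=[C:9](F)[CH2:4][C@H:5]1c1cc(F)cc(F)c1`. It holds a six-membered ring with one oxygen in it. Reading round that ring: O1 is bonded to C7 and to C8, C7 is doubly bonded to C9, C9 still carries the fluorine, C4 is a ring methylene between C9 and C5, and C5 keeps the phenyl ring and sits next to C8 with its methyl group. Both C5 and C8 are stereocentres as drawn.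

The drawing asks for this: C4-C5 forms and O1-C8 forms. C9-C7 rises to a double bond. C4-C9 drops to a single bond, C7-O1 drops to a single bond, and C5-C8 drops to a single bond.

As drawn, from left to right, this step is a hetero-Diels-Alder reaction of a heterodiene with an alkene.

Conventions for these notes come next. Unless the sentence names something else, read every energy as electronic energy at B3LYP-D3(BJ)/def2-SVP in the gas phase and every barrier as measured from the complex of the two partners. The charges are IAO charges and the bond orders are of Wiberg's kind, in the IAO basis.

The pairs to watch are C4 with C5 and O1 with C8. Once 3% of the stretch of the path in which the bonds change lies behind, the electronic energy at B3LYP-D3(BJ)/def2-SVP in the gas phase has come to 14.4 kcal/mol above the complex of the two partners; C4-C5 measures 2.59 Å (bond order 0.06), O1-C8 measures 2.46 Å (0.05).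

Where does the transition state lie? The transition state lies at 48% of the stretch of the path in which the bonds change.

What do the two forming bonds look like there? Once 48% of the stretch of the path in which the bonds change lies behind, the electronic energy at B3LYP-D3(BJ)/def2-SVP in the gas phase has come to 27.8 kcal/mol above the complex of the two partners; C4-C5 measures 2.06 Å (bond order 0.47), O1-C8 measures 2.07 Å (0.35).

How high is the barrier? The calculation gives a barrier that comes to 27.8 kcal/mol above the complex of the two partners, in electronic energy at B3LYP-D3(BJ)/def2-SVP in the gas phase. Beside it stands a barrier that comes to 32.1 kcal/mol above the complex of the two partners, in electronic energy at ωB97M-V/def2-TZVP//B3LYP-D3(BJ)/def2-SVP in the gas phase.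

How far have the forming bonds come on average at the transition state? Early or late is judged here by the bond orders: on average the two forming bonds have come 42% of their way at the transition state (early under 40%, late over 60%), which makes it central; the place on the way, in per cent of the stretch, is a second measure. The path runs in one stage.

Now the same pairs again, C4 with C5 and O1 with C8, past the transition state. Once 97% of the stretch of the path in which the bonds change lies behind, the electronic energy at B3LYP-D3(BJ)/def2-SVP in the gas phase has come to 2.1 kcal/mol below the complex of the two partners; C4-C5 measures 1.59 Å (bond order 0.95), O1-C8 measures 1.59 Å (0.85).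

From the point at 97% of that stretch the energy has 18.1 kcal/mol yet to fall to the minimum at the product end of the path. The whole path carries a -20.2 kcal/mol reaction energy between the minima at the two ends of the path, in electronic energy at B3LYP-D3(BJ)/def2-SVP in the gas phase.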